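`[H]/N=[C:4](\[N:1](C)C)[CH2:2][C:5]#C`

With N1-C5 to form, C2-C5 to break and N1-C4 to break in `[H]/N=[C:4](\[N:1](C)C)[CH2:2][C:5]#C>>N=[C:4]=[CH2:2].C#[C:5][N:1](C)C`, how high is the barrier of this step, and what margin belongs to a further step of its class?

A carbon-nitrogen bond forms, a carbon-carbon bond breaks, a carbon-nitrogen bond breaks and a carbon-carbon single bond becomes a double bond: this pattern the step shares with the other members of its class, steps that start from one molecule, all from two public data sets, all recomputed at one level. Membership goes by the changing bonds and by which of them share an atom, not by what else the molecule bears; the largest member has 10 non-hydrogen atoms.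

The reactant `[H]/N=[C:4](\[N:1](C)C)[CH2:2][C:5]#C` is an amidine on a chain of four carbons. C4 carries three groups: a doubly bonded imine nitrogen with one hydrogen on it, the dimethylamino nitrogen N1, and the methylene carbon C2. C2 holds two hydrogens and a single bond to C5. C5 is the inner carbon of a terminal alkyne, and the outer alkyne carbon bears one hydrogen. N1 carries two methyl groups, and its only link to the chain is the bond to C4. N1 and C5 stand three bonds apart in the reactant, through C4 and C2.

On the nitrogen side, N1-C5 forms and N1-C4 breaks, which gives the dimethylamino group a new carbon. On the carbon side, C2-C5 breaks and C2-C4 rises to a double bond. One molecule gives two. At the saddle point N1, C4, C2 and C5 form a ring of four atoms.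

New in the ketenimine `[CH2:2]=[C:4]=N` is the double bond from C4 to C2, which stands beside the double bond from C4 to the imine nitrogen and leaves C2 as a methylene end. New in the ynamine `C#[C:5][N:1](C)C` is the bond from N1 to the alkyne carbon C5.

In this class one molecule passes through the saddle point; its barriers here are measured from the minimum at the reactant end of the path, at B3LYP-D3(BJ)/def2-SVP, on that level's own geometries and harmonic frequencies, the gas ideal at 1 atm, 298.15 K. Three terms lead from the electronic barrier to the free energy of activation: zero-point energy, thermal enthalpy, and minus the temperature times the entropy, each as a change. This step's barrier: 84.3 kcal/mol in electronic energy, 82.6 kcal/mol in free energy; the correction is -1.7 kcal/mol. 387 steps counted for the class: a median correction of -1.9 kcal/mol, four in five between -3.4 kcal/mol and -0.8 kcal/mol; this step's correction lies inside that range. Taking 1.9 kcal/mol off the electronic barrier of each of these steps gave the one in free energy to within 1.5 kcal/mol in at least four cases in five: the margin to keep. For this step the median correction gives 82.4 kcal/mol, the computed barrier 82.6 kcal/mol: a gap of 0.2 kcal/mol, inside the margin.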